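`COC(=O)[c:10]1[cH:7][cH:9][cH:8][c:13]([O:11][CH2:2][CH:3]=[CH2:6])[cH:12]1`

Two bonds carry this step: C12-C6 forms and O11-C2 breaks. The starting material is `C=CCOc1cccc(C(=O)OC)c1`, an allyl ether on a benzene ring that also bears a methyl ester group, and the labelled picture is `COC(=O)[c:10]1[cH:7][cH:9][cH:8][c:13]([O:11][CH2:2][CH:3]=[CH2:6])[cH:12]1`. O11 sits on ring carbon C13, and C12 is the ring carbon between C13 and the ester-bearing C10. The allyl chain runs from C2 through C3 to the terminal carbon C6. Once C6 is tied to C12 and O11 has let go of C2, the rest is bookkeeping in the drawing. C13-O11 rises to a double bond, and C2-C3 rises to a double bond while C3-C6 drops to a single bond. The six-membered carbon ring is left as a dienone, `[CH2:2]=[CH:3][CH2:6][C@H:12]1[C:13](=[O:11])[CH:8]=[CH:9][CH:7]=[C:10]1C(=O)OC`, with C12 now carrying a hydrogen and the allyl group. At the saddle point the reacting atoms take up a chair.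

What does a chemist want to read from this? How high is the climb from the ether to that chair, and how much energy does the dienone hold above the ether? And how far does the answer depend on the level named beside it?

A word on conventions comes before any energy: unless something else is named, an energy here is an electronic energy at B3LYP-D3(BJ)/def2-SVP in the gas phase, and a barrier is counted from the reactant at its lowest located minimum. All structures were optimised at that level, and every other level is a single point on them. For the climb, the calculation gives a barrier in electronic energy above the reactant at its lowest located minimum at B3LYP-D3(BJ)/def2-SVP in the gas phase that comes to 33.4 kcal/mol. The dienone comes with a 10.8 kcal/mol reaction energy in electronic energy between the separate, relaxed molecules of the two sides at B3LYP-D3(BJ)/def2-SVP in the gas phase.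

Take away the dispersion term and the result is a barrier in electronic energy above the reactant at its lowest located minimum at B3LYP/def2-SVP//B3LYP-D3(BJ)/def2-SVP in the gas phase that comes to 37.5 kcal/mol. Said the other way round, at B3LYP-D3(BJ)/def2-SVP, in electronic energy, the D3(BJ) dispersion term lowers the barrier, counted from the reactant at its lowest located minimum, by 4.1 kcal/mol.

Next in line is another hybrid with a triple-zeta basis set, which yields a barrier in electronic energy above the reactant at its lowest located minimum at PBE0-D3(BJ)/def2-TZVP//B3LYP-D3(BJ)/def2-SVP in the gas phase that comes to 35.2 kcal/mol. As for the shift, set against B3LYP-D3(BJ)/def2-SVP, PBE0-D3(BJ)/def2-TZVP//B3LYP-D3(BJ)/def2-SVP raises the barrier, counted from the reactant at its lowest located minimum, by 1.7 kcal/mol, both in electronic energy in the gas phase. Its figure for the dienone is a 10.7 kcal/mol reaction energy in electronic energy between the separate, relaxed molecules of the two sides at PBE0-D3(BJ)/def2-TZVP//B3LYP-D3(BJ)/def2-SVP in the gas phase.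

The Minnesota level returns a barrier in electronic energy above the reactant at its lowest located minimum at M06-2X/6-311+G(d,p)//B3LYP-D3(BJ)/def2-SVP in the gas phase that comes to 39.2 kcal/mol. Here set against B3LYP-D3(BJ)/def2-SVP, M06-2X/6-311+G(d,p)//B3LYP-D3(BJ)/def2-SVP raises the barrier, counted from the reactant at its lowest located minimum, by 5.8 kcal/mol, both in electronic energy in the gas phase.

Two range-separated levels remain. For one of them, set against B3LYP-D3(BJ)/def2-SVP, ωB97X-D/def2-TZVP//B3LYP-D3(BJ)/def2-SVP raises the barrier, counted from the reactant at its lowest located minimum, by 6.4 kcal/mol, both in electronic energy in the gas phase. For the other, set against B3LYP-D3(BJ)/def2-SVP, ωB97M-V/def2-TZVP//B3LYP-D3(BJ)/def2-SVP raises the barrier, counted from the reactant at its lowest located minimum, by 6.3 kcal/mol, both in electronic energy in the gas phase.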